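Both reactions join a disubstituted ketene to the same partner, bromoketene, `O=[C:8]=[CH:7]Br`, in which C7 carries the bromine and a hydrogen and C8 is the central carbon of the ketene unit. The other ketene is `C[C:5](Cl)=[C:1]=O` in the chloro member and `CC[C:5](C)=[C:1]=O` in the ethyl member. In each of these, C1 is the central carbon and C5 the terminal one. C5 bears a methyl group in both members, and beside it stands the one group that varies, a chlorine or an ethyl group. Two new bonds must form, C5-C8 and C1-C7, and each product is a four-membered ring with two ketone groups across from each other. The varied group thus sits directly on an atom that gains a bond.

The forecaster reasoned that the bromine would withdraw density and make C8 a good electrophile, and that C7 would be a poor donor. It reasoned that the disubstituted ketene would have to attack through C5, and that the quality of this nucleophile would decide the barrier. Ethyl and methyl together should push density onto C5 and ease the attack on C8, while chlorine would pull density away and give a worse nucleophile. The forecaster expected the ethyl member to have the lower barrier, and it guessed a value for the gap between the two.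

The level is ωB97M-V/def2-TZVP//B3LYP-D3(BJ)/def2-SVP in the gas phase and the energies are given in electronic energy, unless something else is named; a barrier is counted from the separated molecules. On the order of the two members, the blind forecast that the ethyl member would have the lower barrier holds: the barrier in electronic energy above the separated molecules at ωB97M-V/def2-TZVP//B3LYP-D3(BJ)/def2-SVP in the gas phase for the ethyl member, 9.3 kcal/mol, is lower than that for the chloro member, 13.7 kcal/mol. In the calculation, the barrier in electronic energy above the separated molecules at ωB97M-V/def2-TZVP//B3LYP-D3(BJ)/def2-SVP in the gas phase of the chloro member lies 4.4 kcal/mol above that of the ethyl member. The blind forecast of 3.0 kcal/mol for the gap by which the ethyl member would lie below the other, both barriers taken in electronic energy above the separated molecules at ωB97M-V/def2-TZVP//B3LYP-D3(BJ)/def2-SVP in the gas phase, came out 1.4 kcal/mol too small, which counts as a hit.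

The next place to look is the transition state of each member, taking the new bonds one at a time. By bond order is meant the Wiberg bond order in the IAO basis, by charge the IAO charge, at B3LYP-D3(BJ)/def2-SVP. The varied group stands on C5, and the new bond at that carbon is C5-C8. In the optimised structures, C5-C8 at the transition state of the chloro member, 1.84 Å, is longer than that bond at the transition state of the ethyl member, 1.75 Å. The other new bond is C1-C7, with C1 next to the carbon that carries the varied group. C1-C7 at the transition state of the ethyl member, 2.63 Å, is shorter than that bond at the transition state of the chloro member, 2.72 Å.

Taken member by member, C1-C7 at the transition state of the chloro member, 2.72 Å, is longer than C5-C8, 1.84 Å, and at the transition state of the chloro member, C5-C8 is further along than C1-C7. For the second member, C1-C7 at the transition state of the ethyl member, 2.63 Å, is longer than C5-C8, 1.75 Å, and at the transition state of the ethyl member, C5-C8 is further along than C1-C7. Along the path, the transition state is early in both members. For the four reacting carbons, the two members are about the same in the charge on C5, the charge on C1, the charge on C7 and the charge on C8, all at the transition state. At the product end of the step, the reaction energy in electronic energy between the separate, relaxed molecules of the two sides at ωB97M-V/def2-TZVP//B3LYP-D3(BJ)/def2-SVP in the gas phase for the ethyl member, -34.4 kcal/mol, and that for the chloro member, -35.1 kcal/mol, are about the same. A second pair of barriers completes the comparison: the barrier in electronic energy above the separated molecules at B3LYP-D3(BJ)/def2-SVP in the gas phase for the chloro member, 8.9 kcal/mol, is higher than that for the ethyl member, 5.7 kcal/mol.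

Does the C1-C7 distance at the transition state go along with the barrier here?

In this pair the lower barrier in electronic energy above the separated molecules at ωB97M-V/def2-TZVP//B3LYP-D3(BJ)/def2-SVP in the gas phase goes with the shorter C1-C7 distance at the transition state.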